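On the left of `COC(=O)[c:9]1nc[cH:4][n:6][n:3]1.c1ccc([C:2]#[CH:8])nc1>>COC(=O)[c:9]1nc[cH:4][cH:8][c:2]1-c1ccccn1.[N:6]#[N:3]`, the ester group sits on C9, a carbon of the six-membered ring of `COC(=O)[c:9]1nc[cH:4][n:6][n:3]1`, and C9 is bonded to N3 and to another ring nitrogen that carries no label. C4 carries a hydrogen and is bonded to N6. N6 and N3 are bonded to each other, and these two nitrogens form the stretch of the ring between C4 and C9. In `[CH:8]#[C:2]c1ccccn1` the pyridyl group sits on C2 of the triple bond, and C8 is the terminal carbon with its hydrogen.

What has to change between the two sides? C9-C2 forms and C4-C8 forms: two bonds form. C9-N3 breaks and N6-C4 breaks: two bonds break. N3 and N6 leave as `N#N`. The ester group on C9 and the pyridyl group on C2 stand on neighbouring ring atoms of `COC(=O)c1ncccc1-c1ccccn1`.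

Where was this step located, and what kind of step is it? The saddle point and the minima on both sides were optimised at B3LYP-D3(BJ)/def2-SVP, and each of the other levels taken up here is a single point on those geometries.

The step drawn here, read from left to right, is a Diels-Alder reaction of a triazine or pyridazine with an alkyne in which dinitrogen leaves in the same kinetic step.

From the saddle point the path followed at this level leads down to the aromatic ring and N2 and passes the bicyclic adduct's geometry without stopping at a minimum.

How high is the saddle point, and what is the energy of the whole step? Unless something else is named, an energy here is an electronic energy at B3LYP-D3(BJ)/def2-SVP in the gas phase, and a barrier is counted from the separated molecules. The calculation finds a barrier in electronic energy above the separated molecules at B3LYP-D3(BJ)/def2-SVP in the gas phase that comes to 14.1 kcal/mol. Across the whole step stands a reaction energy in electronic energy between the separate, relaxed molecules of the two sides at B3LYP-D3(BJ)/def2-SVP in the gas phase that comes to -102.8 kcal/mol.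

What do these numbers come to when only the basis set is exchanged? On those geometries the calculation gives a barrier in electronic energy above the separated molecules at B3LYP-D3(BJ)/6-31G(d)//B3LYP-D3(BJ)/def2-SVP in the gas phase that comes to 12.9 kcal/mol. Beside it stands a reaction energy in electronic energy between the separate, relaxed molecules of the two sides at B3LYP-D3(BJ)/6-31G(d)//B3LYP-D3(BJ)/def2-SVP in the gas phase that comes to -102.3 kcal/mol. In electronic energy in the gas phase, the change from B3LYP-D3(BJ)/def2-SVP to B3LYP-D3(BJ)/6-31G(d)//B3LYP-D3(BJ)/def2-SVP lowers the barrier, counted from the separated molecules, by 1.2 kcal/mol.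

And with another functional on the original basis set? The next single point is PBE0-D3(BJ)/def2-SVP. Here the saddle point lies at a barrier in electronic energy above the separated molecules at PBE0-D3(BJ)/def2-SVP//B3LYP-D3(BJ)/def2-SVP in the gas phase that comes to 11.8 kcal/mol. With it goes a reaction energy in electronic energy between the separate, relaxed molecules of the two sides at PBE0-D3(BJ)/def2-SVP//B3LYP-D3(BJ)/def2-SVP in the gas phase that comes to -104.2 kcal/mol. In electronic energy in the gas phase, the change from B3LYP-D3(BJ)/def2-SVP to PBE0-D3(BJ)/def2-SVP//B3LYP-D3(BJ)/def2-SVP lowers the barrier, counted from the separated molecules, by 2.3 kcal/mol.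

One level remains: what does ωB97X-D/def2-SVP give on these geometries? The saddle point now stands at a barrier in electronic energy above the separated molecules at ωB97X-D/def2-SVP//B3LYP-D3(BJ)/def2-SVP in the gas phase that comes to 18.8 kcal/mol. With it goes a reaction energy in electronic energy between the separate, relaxed molecules of the two sides at ωB97X-D/def2-SVP//B3LYP-D3(BJ)/def2-SVP in the gas phase that comes to -104.8 kcal/mol. In electronic energy in the gas phase, the change from B3LYP-D3(BJ)/def2-SVP to ωB97X-D/def2-SVP//B3LYP-D3(BJ)/def2-SVP raises the barrier, counted from the separated molecules, by 4.7 kcal/mol.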